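`CC(C)(c1cccc(Cl)c1)[C:5]#[CH:4].C[S:8][OH:3]>>CC(C)(c1cccc(Cl)c1)[C:5](=[CH2:4])[S@@:8](C)=[O:3]`

`CC(C)(F)[C:5]#[CH:4].C[S:8][OH:3]>>CC(C)(F)[C:5](=[CH2:4])[S@:8](C)=[O:3]`

The two reactions shown share their class: either one, taken from left to right as drawn, is a syn addition of a sulfenic acid to an alkyne over five centres, giving the vinyl sulfoxide.

Both the 3-chlorophenyl member and the fluoro member have the same sulfenic acid on the left-hand side, with a methyl group on S8 and the hydrogen H3 on O3. Beside it stands a terminal alkyne, in which C4 is the end carbon with its hydrogen and C5 is the inner carbon. In each member the right-hand side is one molecule, a vinyl sulfoxide. Its new bonds are C4-H3 and C5-S8, and the O3-H3 bond is gone. C4-C5 is a triple bond on the left-hand side and a double bond on the right-hand side, where C4 is a methylene end and C5 carries the sulfur. The sulfur-oxygen bond is drawn single on the left-hand side and double on the right-hand side. The one changed group stands on the carbon bonded to C5, a carbon that also bears two methyl groups. In the 3-chlorophenyl member this group is a phenyl ring attached through one ring carbon, with chlorine at the meta position. In the fluoro member it is a fluorine atom. On the left-hand side and the right-hand side alike, one carbon separates the group from C5.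

A reaction energy is, for both members, the difference between the separate, relaxed molecules of the two sides, left-hand side subtracted from right-hand side; two reaction energies within 1.0 kcal/mol of each other are too close to call; otherwise the more negative one is named as the lower; the same structures, those optimised in the gas phase, are used in both media; only the medium changes; the reaction energies stay electronic and at B3LYP-D3(BJ)/def2-SVP. Taken in the gas phase, the reaction energy is -27.6 kcal/mol in the 3-chlorophenyl member's case and -29.9 kcal/mol in the fluoro member's; the fluoro member's reaction energy is the lower of the two, by 2.3 kcal/mol. The reaction energies in a conductor-like polarizable continuum model of acetonitrile are -26.9 kcal/mol (the 3-chlorophenyl member) and -28.4 kcal/mol (the fluoro member): a difference of 1.5 kcal/mol, and the fluoro member lies lower. The difference, the fluoro member's reaction energy less the 3-chlorophenyl member's, is itself a reaction energy: that of a formal exchange, the fluoro member's reaction run forwards and the 3-chlorophenyl member's run backwards. As the medium changes, the 3-chlorophenyl member's reaction energy shifts by +0.7 kcal/mol, the fluoro member's by +1.5 kcal/mol; the difference between the two changes by 0.8 kcal/mol, from -2.3 kcal/mol to -1.5 kcal/mol. From 172 reactions of this class 217 pairs were formed and counted: by size, reaction energies shift by 0.7 kcal/mol in the median and differences change by 0.5 kcal/mol; eight in ten differences change by no more than 0.9 kcal/mol; for the 144 pairs that can be ranked in the gas phase, the ranking in the conductor-like model of acetonitrile is the same in 133, reversed in none and too close to call in 11; this pair was itself counted. On a further pair from this class, the difference in the gas phase serves as the estimate in the conductor-like model of acetonitrile, to within 0.9 kcal/mol eight times out of ten; the ranking is kept in 133 of 144 ranked pairs; for a single reaction energy the median shift is 0.7 kcal/mol, above the difference's 0.5 kcal/mol yet under two times that; the accuracy of the continuum model is not what these counts test. This pair's own difference changes by 0.8 kcal/mol between the two settings, within the rule's 0.9 kcal/mol; in the gas phase as in the conductor-like model of acetonitrile, the lower reaction energy belongs to the fluoro member.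

How often such an estimate holds was counted on some computed cases of the class; for further cases it may hold less often.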